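The forecaster could see the two drawn structures, the list of bonds that change, and the method and medium of the question; it saw no energy, no distance and no bond order. The reactant is `C[C:2](C)=[CH:8][C:6](=[O:1])[NH:7]N` and the product is `C[C:2](C)([CH:8]=[C:6]=[O:1])[NH:7]N`. Read off the drawings, the nitrogen N7, which carries the terminal amino group, leaves the carbonyl carbon C6 and arrives at C2, the carbon that bears the two methyl groups. N7-C2 forms and N7-C6 breaks. C2-C8 drops to a single bond and C6-C8 rises to a double bond, so that the carbonyl group ends as part of a cumulated carbon-carbon-oxygen unit. The reacting atoms N7, C2, C8 and C6 make a ring of four atoms at the transition state.

From these structures the forecaster reasoned that the step is a shift of a nitrogen substituent across a three-carbon frame, with N7 bridging C2 and C6 at once. It reasoned that a thermal shift of this kind has no favourable orbital pathway, so the barrier should be very high. The forecaster argued that the delocalization of N7 into the carbonyl group would be given up on the way to the product. It thought that the cumulated product would be rich in energy, and that the reaction should therefore cost energy overall. The forecaster concluded that the transition state should then look like the product. It expected N7-C6 to be substantially stretched there and N7-C2 to be fairly advanced, and it expected the forming bond to be only slightly longer than the breaking one.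

The geometry of the saddle point comes first. The calculation gives 1.96 Å for N7-C2 and 1.53 Å for N7-C6 at the transition state. For reference, the calculation places N7-C6 measuring 1.38 Å at the reactant end of the path, and it places N7-C2 measuring 1.48 Å at the product end of the path. The electronic description needs a convention: the bond orders are of Wiberg's kind, in the IAO basis and the charges are IAO charges, at B3LYP-D3(BJ)/def2-SVP. In these terms the calculation finds a bond order of 0.50 for N7-C2 at the transition state and a bond order of 0.84 for N7-C6. Expressed as progress, N7-C2 has made 50% of its change in bond order, while N7-C6 has made 29% of its change in bond order. On the course of the whole path, the path runs in two stages through a single transition state, with no minimum between them. As for the sequence, along the path N7-C6 lags behind N7-C2. The carbon frame at the same point shows a bond order of 1.23 for C2-C8 at the transition state and a bond order of 1.35 for C6-C8. The charge at the receiving carbon can be followed as well: the calculation gives C2 with a charge of 0.06 e at the reactant end of the path and then C2 with a charge of 0.21 e at the transition state.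

The energies need their own convention: energies are given in electronic energy at ωB97M-V/def2-TZVP//B3LYP-D3(BJ)/def2-SVP in the gas phase, unless something else is named, and a barrier is counted from the minimum at the reactant end of the path. The calculation gives a barrier of 54.8 kcal/mol in electronic energy above the minimum at the reactant end of the path at ωB97M-V/def2-TZVP//B3LYP-D3(BJ)/def2-SVP in the gas phase. How this value depends on the functional can be stated for the same structure: on this one geometry the barrier in electronic energy above the minimum at the reactant end of the path in the gas phase comes to 54.4 kcal/mol at B3LYP-D3(BJ)/def2-SVP, 56.5 kcal/mol at M06-2X/def2-TZVP and 54.8 kcal/mol at ωB97M-V/def2-TZVP. Between the two ends the calculation gives a reaction energy of 22.8 kcal/mol in electronic energy between the minima at the two ends of the path at ωB97M-V/def2-TZVP//B3LYP-D3(BJ)/def2-SVP in the gas phase.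

What remains is the comparison, item by item. On the height of the barrier: the blind forecast of 55.0 kcal/mol for the barrier in electronic energy above the minimum at the reactant end of the path at ωB97M-V/def2-TZVP//B3LYP-D3(BJ)/def2-SVP in the gas phase came out 0.2 kcal/mol too high, which counts as a hit. On the forming bond: the blind forecast of 2.05 Å for N7-C2 at the transition state came out 0.09 Å too long, which counts as a hit. On the breaking bond: the forecast of 1.95 Å for N7-C6 came out 0.42 Å too long. On the position of the transition state along the path: the blind forecast that the transition state would be late does not hold: this is an early transition state.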